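What barrier does this step carry, `C(C[CH:5]=[O:4])O[CH3:9]>>C1C[C@@H:5]([OH:4])[CH2:9]O1`, and what do I allow for on a next step of its class?

Two bonds have to be made, C9-C5 and O4-H9, and one has to be broken, C9-H9, while C5-O4 drops to a single bond in the same step. By its class are meant the steps of two public data sets, computed anew, that share its pattern of bonds formed, broken and changed in order between the same elements.

Let us read the molecule on the left along its chain. It is an open-chain aldehyde that also holds a methyl ether. The methyl carbon C9 is bound to the ether oxygen, that oxygen to two methylene carbons in a row, and the second methylene carbon to the aldehyde carbon C5, which is double-bonded to O4. So C9 stands at one end of the chain, with C5 and O4 at the other.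

Now look at what sits on the reacting atoms. C9 bears three hydrogens and the ether oxygen, and H9 is one of those three hydrogens. C5 bears one hydrogen and the methylene carbon of the chain. O4 is bound to C5 alone. The ether oxygen and the two methylene carbons are bystanders in the bond count, since none of their bonds is on the list of changes. One neutral molecule goes in and one neutral molecule comes out, so the step is an isomerisation.

At the saddle point, C9, H9, O4 and C5 form a ring of four atoms.

The new C9-C5 bond closes a five-membered ring of C9, the ether oxygen, the two methylene carbons and C5. O4 now bears the former H9 as a hydroxyl group on C5, which is drawn with one configuration, and C9 is left as a ring methylene carbon.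

Counted from the minimum at the reactant end of the path: electronic energies, gas phase, geometries from B3LYP-D3(BJ)/def2-SVP throughout.

This step's barrier is 77.6 kcal/mol at M06-2X/def2-TZVP and 77.6 kcal/mol at ωB97M-V/def2-TZVP: it moves by 0.0 kcal/mol.

For that change the class's median is -0.4 kcal/mol over 95 steps computed alike; eight of ten lie between -1.8 kcal/mol and +0.6 kcal/mol; this step lies inside that span.

A small median move, -0.4 kcal/mol: what counts on a next step of this class computed alike is the allowance, 1.4 kcal/mol around the barrier at M06-2X/def2-TZVP with the median added: it held in eight of ten or more of these steps.

This step's own sum, 77.2 kcal/mol, misses its barrier at ωB97M-V/def2-TZVP by 0.4 kcal/mol: within the allowance; with nothing added the two barriers lie 0.0 kcal/mol apart; this step is one of the 95 steps counted.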